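`[CH:3]#[N+:8][O-:1].C[C:2](C)=[CH2:4]>>C[C:2]1(C)[O:1][N:8]=[CH:3][CH2:4]1`

`CC(C)[C:3]#[N+:8][O-:1].C[C:2](C)=[CH2:4]>>CC(C)[C:3]1=[N:8][O:1][C:2](C)(C)[CH2:4]1`

As drawn, from left to right, either reaction is a 1,3-dipolar cycloaddition of a nitrile oxide to an alkene.

The alkene stays the same in both reactions: a carbon-carbon double bond from C2 to C4, with two methyl groups on C2 and a bare methylene end at C4. The nitrile oxide core is shared as well: C3 is triple-bonded to N8, and N8 carries the positive charge and is single-bonded to O1, which carries the negative charge. In the hydrogen member C3 bears a hydrogen; in the isopropyl member it bears an isopropyl group. That is the one group changed, and it sits directly on C3, an atom that gains a bond. What happens to the bonds is the same in both members. Two bonds form: C3-C4 joins the carbon end of the nitrile oxide to the methylene end of the alkene, and O1-C2 joins its oxygen to the carbon with the two methyl groups. Nothing is cut apart as drawn. C4-C2 drops to a single bond, and C3-N8 goes from triple to double in the drawing. The formal charges on N8 and O1 are gone in the products. Each product is an isoxazoline, a ring of five atoms: O1, N8, C3, C4 and C2 in turn. C2 keeps its two methyl groups, and C4 is a methylene group in the ring. C3 keeps its hydrogen in the hydrogen member's product and its isopropyl group in the isopropyl member's.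

A barrier means, for both members, the height above the separated molecules; every barrier below is computed at B3LYP-D3(BJ)/def2-SVP in the gas phase; gaps of 1.0 kcal/mol or less are left uncalled; one set of geometries, from B3LYP-D3(BJ)/def2-SVP, serves both kinds of energy, and the harmonic frequencies come from there too; for the free energies every molecule counts as an ideal gas at 1 atm and 298.15 K; at the saddle point the two molecules move as one: of two molecules' translation and rotation only one molecule's is left, and the free energy counts that loss where the electronic energy does not.

The hydrogen member's barrier stands at 9.6 kcal/mol and the isopropyl member's at 8.4 kcal/mol in electronic energy; the gap is 1.2 kcal/mol, and the lower barrier is the isopropyl member's.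

In free energy, the hydrogen member has a barrier of 21.0 kcal/mol and the isopropyl member one of 20.9 kcal/mol: 0.1 kcal/mol apart, and so too close to call.

From electronic energy to free energy the hydrogen member's barrier moves by +11.4 kcal/mol and the isopropyl member's by +12.5 kcal/mol; with its sign, as the isopropyl member's barrier less the hydrogen member's, the gap reads -1.2 kcal/mol and then -0.1 kcal/mol: a move of 1.1 kcal/mol.

Taking the counted pairs of the class together, 781 pairs of 884 reactions, a barrier's move has a median size of 13.0 kcal/mol, a gap's move one of 0.4 kcal/mol, and eight of ten gaps move by no more than 0.8 kcal/mol; among the 445 pairs with a called gap in electronic energy the order is the same in free energy for 367, the other way round for none and too close to call for 78; this pair is one of those counted.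

When a further pair of the class is taken up, the gap in electronic energy stands for the gap in free energy, give or take 0.8 kcal/mol in eight cases of ten; against a gap's 0.4 kcal/mol, a barrier's own median move is 13.0 kcal/mol: twice as much or more; the 0.8 kcal/mol comes from the spread of the gaps' moves and says nothing of the error of the harmonic treatment.

This pair's gap moves by 1.1 kcal/mol, beyond the allowance of 0.8 kcal/mol; the order of the two is called in electronic energy and too close to call in free energy.

How often such an estimate holds was counted on some computed cases of the class; for further cases it may hold less often.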